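The forecaster could see the drawn reaction, `N#Cc1cccc([C:2]#[N+:6][O-:4])c1.FC(F)(F)[C:8]#[C:5]C(F)(F)F>>N#Cc1cccc(-[c:2]2[n:6][o:4][c:5](C(F)(F)F)[c:8]2C(F)(F)F)c1`, together with the bonds that change, the level and the medium; it could see no number of the calculation. As drawn, from left to right, this step is a 1,3-dipolar cycloaddition of a nitrile oxide to an alkyne. Partner A is `N#Cc1cccc([C:2]#[N+:6][O-:4])c1`, which bears C2, O4 and N6, and partner B is `FC(F)(F)[C:8]#[C:5]C(F)(F)F`, which bears C5 and C8. In partner A, C2 carries a benzene ring with a cyano group in the meta position. C2 is bonded to N6 and N6 to O4, with a formal positive charge on N6 and a formal negative charge on O4. In partner B, C5 and C8 are joined by a triple bond, and each carries a trifluoromethyl group. Two bonds form, C2-C8 and O4-C5, and they close the five-membered ring of C2, N6, O4, C5 and C8.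

From these structures the forecaster reasoned that the meta-cyanophenyl group would pull electron density out of the dipole and lower both of its frontier orbitals. The two trifluoromethyl groups were expected to make the alkyne strongly electron-poor. An electron-poor dipole meeting an electron-poor alkyne should give a weak frontier-orbital match, and that match should push the barrier above that of a nitrile oxide adding to a plain or electron-rich alkyne. The forecaster thought that alkynes would be less reactive than alkenes because the reacting pi system would be stiffer and the linear carbons would have to bend. Starting from the complex of the two partners should add a little more. For the geometry, the forecaster mistook the carbon end of the dipole for the better nucleophilic terminus, which in a nitrile oxide is the oxygen, and reasoned that the alkyne carbon would best accept the carbon end. On that premise the oxygen end was thought to lag, so the carbon-oxygen bond should be the longer of the two forming bonds at the transition state. With an electron-poor alkyne that difference should stay modest. The forecaster expected a strongly exothermic step; it reasoned that the transition state should therefore be early, with both forming bonds still long.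

Now the calculation. The setting, unless another is named: electronic energy, ωB97M-V/def2-TZVP//B3LYP-D3(BJ)/def2-SVP, the gas phase, with a barrier measured from the complex of the two partners. The frontier orbitals of the two molecules include the HOMO of partner A at -7.0 eV at B3LYP-D3(BJ)/def2-SVP and the LUMO of partner B at -1.3 eV at B3LYP-D3(BJ)/def2-SVP. The opposite pairing involves the HOMO of partner B at -9.6 eV at B3LYP-D3(BJ)/def2-SVP and the LUMO of partner A at -2.3 eV at B3LYP-D3(BJ)/def2-SVP. The gap from the HOMO of partner A to the LUMO of partner B at B3LYP-D3(BJ)/def2-SVP, 5.7 eV, is smaller than the gap from the HOMO of partner B to the LUMO of partner A at B3LYP-D3(BJ)/def2-SVP, 7.3 eV. The next question is what the approach of the two molecules costs and what it pays back. The 15.2 kcal/mol of electronic energy to distort partner A, the 8.6 kcal/mol of electronic energy to distort partner B and the electronic interaction energy of -18.5 kcal/mol between them add up to the barrier of 5.3 kcal/mol in electronic energy above the separated molecules at B3LYP-D3(BJ)/def2-SVP in the gas phase. Next comes a barrier that comes to 13.7 kcal/mol above the complex of the two partners, in electronic energy at ωB97M-V/def2-TZVP//B3LYP-D3(BJ)/def2-SVP in the gas phase. The blind forecast of 20.0 kcal/mol for the barrier in electronic energy above the complex of the two partners at ωB97M-V/def2-TZVP//B3LYP-D3(BJ)/def2-SVP in the gas phase lies 6.3 kcal/mol over the calculated value. The step as a whole has a -83.8 kcal/mol reaction energy between the minima at the two ends of the path, in electronic energy at ωB97M-V/def2-TZVP//B3LYP-D3(BJ)/def2-SVP in the gas phase.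

The path runs in one stage. Its saddle point places the carbon-carbon contact at a C2-C8 distance of 2.29 Å at the transition state. The forecast of 2.20 Å for C2-C8 is 0.09 Å shorter than the calculated value and counts as a hit. The carbon-oxygen contact stands at an O4-C5 distance of 2.19 Å. The forecast of 2.32 Å for O4-C5 is 0.13 Å longer than the calculated value and counts as a hit. But the guess that the carbon-oxygen bond would be the longer of the two forming bonds does not hold. At the close of the path stand a C2-C8 distance of 1.44 Å at the product end of the path and an O4-C5 distance of 1.33 Å.

Bond orders are Wiberg bond orders in the IAO basis and charges are IAO charges, at B3LYP-D3(BJ)/def2-SVP. Between the two molecules, partner A has given up 0.11 e of charge at the transition state, and partner B has taken up 0.11 e of charge at the transition state. The oxygen of the dipole has -0.35 e on O4 at the reactant end of the path and -0.27 e on O4 at the transition state. The alkyne carbon C8 has -0.06 e on C8 at the reactant end of the path and -0.12 e on C8 at the transition state. Within the partners, the bonds under change show an N6-O4 bond order of 1.43, a C2-N6 bond order of 2.13 and a C8-C5 bond order of 2.53. The bonds being made stand at a C2-C8 bond order of 0.23 and an O4-C5 bond order of 0.23. The two forming bonds have made 19% of their change in bond order on average, and the calculation assigns a synchronicity of 1.00 at the transition state. At the transition state, C2-C8 and O4-C5 are about equally far along. The blind forecast that the transition state would be early holds: the saddle point is early.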